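`CC(C)[C:7](=O)[C@:4]1(C)[CH:8]=[CH:3][CH:2]=[CH:5]1>>CC(C)[C:7](=O)[C@H:8]1[C:4](C)=[CH:5][CH:2]=[CH:3]1`

`C[C@:4]1([C:7](=O)C(F)(F)F)[CH:8]=[CH:3][CH:2]=[CH:5]1>>C[C:4]1=[CH:5][CH:2]=[CH:3][C@@H:8]1[C:7](=O)C(F)(F)F`

As drawn, from left to right, either reaction is a [1,5]-sigmatropic shift of an acyl group around a cyclopentadiene ring.

The single change between the two structures lies on C7: the isopropyl member carries an isopropyl group there, the trifluoromethyl member a trifluoromethyl group. In each reactant C7 is a carbonyl carbon, doubly bonded to its oxygen and singly bonded to C4 of a five-membered ring. C4 is the one saturated ring atom; it also bears a methyl group and is bonded to C8 and C5, while the double bonds of the ring are C8-C3 and C2-C5. In both reactions C7-C8 forms and C7-C4 breaks, and the acyl group passes from C4 to the neighbouring ring atom C8. Within the ring, C4-C5 rises to a double bond and C3-C2 rises to a double bond, while C8-C3 drops to a single bond and C2-C5 drops to a single bond. The varied group is bonded directly to C7, an atom that gains one bond and loses another, and it remains on C7. In each product C4 carries the methyl group and is doubly bonded to C5, and C8 is the saturated ring atom, bearing a hydrogen and the acyl group.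

Two barriers that lie 1.0 kcal/mol or less apart count as too close to call; electronic energy and the gas phase apply to every barrier here; one set of geometries, from B3LYP-D3(BJ)/def2-SVP, serves both levels; either member's barrier starts from the reactant at its lowest located minimum.

The isopropyl member comes to a barrier of 18.4 kcal/mol at B3LYP-D3(BJ)/def2-SVP, the trifluoromethyl member to one of 21.4 kcal/mol; the isopropyl member's is the lower by 3.0 kcal/mol.

At B3LYP-D3(BJ)/def2-TZVP the calculation gives 18.7 kcal/mol for the isopropyl member and 22.2 kcal/mol for the trifluoromethyl member: the isopropyl member has the lower barrier, by 3.5 kcal/mol.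

The change from B3LYP-D3(BJ)/def2-SVP to B3LYP-D3(BJ)/def2-TZVP moves the isopropyl member's barrier by +0.3 kcal/mol and the trifluoromethyl member's by +0.8 kcal/mol; the gap between the two, counted as the trifluoromethyl member's barrier less the isopropyl member's, changes from +3.0 kcal/mol to +3.5 kcal/mol, by 0.5 kcal/mol.

Over 155 counted pairs, made of 129 reactions of this class, the same change of level moves a barrier by 0.4 kcal/mol in the median and a pair's gap by 0.2 kcal/mol, sizes without sign; eight of ten gaps move by 0.5 kcal/mol or less; among the 65 pairs with a called gap at B3LYP-D3(BJ)/def2-SVP the order is the same at B3LYP-D3(BJ)/def2-TZVP for 61, the other way round for none and too close to call for 4; this pair is one of those counted.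

As for a further pair of this class, take the gap at B3LYP-D3(BJ)/def2-SVP as the estimate of the gap at B3LYP-D3(BJ)/def2-TZVP, usually to within 0.5 kcal/mol; the barriers themselves move at least twice as far: 0.4 kcal/mol in the median against 0.2 kcal/mol; these numbers are on the change of level alone, not on how true either level is.

Worked on this pair: a move of 0.5 kcal/mol, within the allowance of 0.5 kcal/mol; the order of the two holds, with the isopropyl member the lower at B3LYP-D3(BJ)/def2-SVP as at B3LYP-D3(BJ)/def2-TZVP.

How often such an estimate holds was counted on some computed cases of the class; for further cases it may hold less often.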